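On the left of `C1CC1[C:2]([O:6][CH2:9][CH:8]=[CH2:3])=[CH2:7]>>C1CC1[C:2](=[O:6])[CH2:7][CH2:3][CH:8]=[CH2:9]`, C2 carries a cyclopropyl ring, the oxygen O6 and a double bond to the terminal methylene carbon C7. O6 is also joined to C9, a methylene carbon, and C9 to C8, a methine carbon with a double bond to the terminal methylene carbon C3. The oxygen therefore links two unsaturated arms: an enol ether arm through C2 and an allyl arm through C9. Read along the chain, the atoms run C7, C2, O6, C9, C8, C3, with C7 and C3 as its open ends. The cyclopropyl ring has three carbons and stands on C2 as a substituent. None of its bonds is among those that change, and C2 is the one reacting atom it touches.

On the right, C2 is a ketone carbon that still bears the cyclopropyl ring, and the chain runs from it through C7 and C3 to C8, which ends in a double bond to C9. Setting the two sides against each other gives the account of the step. C7-C3 forms, a new carbon-carbon bond between the two open ends. O6-C9 breaks. C2-O6 rises to a double bond, and so does C9-C8, while C7-C2 drops to a single bond and C8-C3 drops to a single bond. No hydrogen changes its place: C7, C3 and C9 are methylene carbons on both sides, and C8 keeps its one hydrogen. The allyl arm thus passes from oxygen to carbon, and the carbon once bound to O6 becomes the terminal alkene carbon of the product. At the saddle point the reacting atoms form a ring of six atoms, in a boat shape.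

Each number in a solvent rests on single points at the gas-phase geometries, in electronic energy at B3LYP-D3(BJ)/def2-SVP, and is set against the gas phase; the barrier is counted from the minimum at the reactant end of the path; up to 0.5 kcal/mol counts as about the same. For this rearrangement the calculation finds a barrier of 28.3 kcal/mol in the gas phase. With the conductor-like model, acetonitrile lowers the barrier by 1.1 kcal/mol; toluene lowers it by 0.5 kcal/mol: the second counts as about the same as in the gas phase. With SMD, acetonitrile lowers the barrier by 0.9 kcal/mol; toluene lowers it by 0.6 kcal/mol. Which of the two continuum models is used, the conductor-like one or SMD, moves the barrier by no more than 0.5 kcal/mol for either solvent. The charges are IAO charges. The labelled atoms are the chain atoms C7, C2, O6, C9, C8 and C3, the atoms at which C7-C3 forms, O6-C9 breaks, and C2-O6, C9-C8, C7-C2 and C8-C3 change their bond order. Signs aside, the labelled atoms bear 0.14 e more charge at the transition state than at the reactant end of the path. In every 100 steps computed alike whose labelled atoms bear over 0.10 e more charge, signs aside, at the transition state, acetonitrile in the conductor-like model lowers the barrier in 64, raises it in 16 and leaves it about the same in 20: this step belongs to the 64 with the lower barrier; in SMD acetonitrile lowers this step's barrier.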